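The bonds that have to break in `CCC(C)(C)[C:2]1([Cl:9])[N:8]=[N:4]1>>CCC(C)(C)[C:2][Cl:9].[N:8]#[N:4]` are C2-N8 and C2-N4, and the drawing adds a third bond between N8 and N4. The step drawn here, read from left to right, is a loss of dinitrogen from a diazirine to a carbene. The reactant is a three-membered ring of C2, N8 and N4, with N8 and N4 joined by a double bond and carrying no substituents. C2, the one ring carbon, bears two groups outside the ring: Cl9 and a quaternary carbon, which in turn carries two methyl groups and an ethyl group. On the product side N8 and N4 stand apart as a free molecule. C2 is the carbene centre of the other product, with two neighbours, Cl9 and that quaternary carbon. On geometries from B3LYP-D3(BJ)/def2-SVP throughout: electronic energies in the gas phase, with barriers from the reactant at its lowest located minimum. 38.3 kcal/mol at M06-2X/def2-TZVP, 36.1 kcal/mol at ωB97M-V/def2-TZVP: this step's barrier moves by -2.2 kcal/mol between the two. Its class, 106 steps computed alike, has a median of -2.1 kcal/mol for that change, with eight of ten from -2.4 kcal/mol to -1.8 kcal/mol: this step lies inside that span. On a next step computed alike the M06-2X/def2-TZVP barrier and the class's median together estimate the barrier that ωB97M-V/def2-TZVP would give, allowance 0.3 kcal/mol: for eight of ten or more of the counted steps the allowance was enough. Left as it stands, this step's 38.3 kcal/mol at M06-2X/def2-TZVP lies 2.2 kcal/mol from its barrier at ωB97M-V/def2-TZVP; once the median is added the distance is 0.1 kcal/mol (the sum: 36.2 kcal/mol): within the allowance. This step is one of the 106 steps counted.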